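`[CH2:2]=[N+:3]=[N-:5].C[C:8]#[C:7]c1cccc(C#N)c1`

C2 is the methylene end of the diazo partner `[CH2:2]=[N+:3]=[N-:5]`, N5 is its terminal nitrogen, and N3 stands between them. In the alkyne `C[C:8]#[C:7]c1cccc(C#N)c1`, C8 carries a methyl group, while C7 carries an aryl ring with a cyano group meta to the triple bond. The whole step is `[CH2:2]=[N+:3]=[N-:5].C[C:8]#[C:7]c1cccc(C#N)c1>>C[C:8]1=[C:7](c2cccc(C#N)c2)[N:5]=[N:3][CH2:2]1`. C2-C8 and N5-C7 are the two bonds that form, and they close a ring of five atoms. The step drawn here, read from left to right, is a 1,3-dipolar cycloaddition of a diazo compound to an alkyne.

The forecaster reasoned that the linear alkyne would have to bend on the way to the ring. It expected the internal substitution to add a small cost to the barrier. The forecaster argued that the cyano group would make the alkyne somewhat more electrophilic and would lower the barrier a little. The forecaster reasoned that two pi bonds would be traded for two new sigma bonds. It expected a carbon-carbon double bond conjugated with the aryl ring to add to the driving force. The reaction should therefore run strongly downhill.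

From here on, the level is ωB97M-V/def2-TZVP//B3LYP-D3(BJ)/def2-SVP in the gas phase, the energies are given in electronic energy and a barrier is counted from the separated molecules, unless something else is named. The saddle point stands at an 18.3 kcal/mol barrier in electronic energy above the separated molecules at ωB97M-V/def2-TZVP//B3LYP-D3(BJ)/def2-SVP in the gas phase. The blind forecast of 16.0 kcal/mol for the barrier in electronic energy above the separated molecules at ωB97M-V/def2-TZVP//B3LYP-D3(BJ)/def2-SVP in the gas phase came out 2.3 kcal/mol too low.

Zero-point energy enters first, with a 19.8 kcal/mol barrier in electronic energy with zero-point energy above the separated molecules at ωB97M-V/def2-TZVP//B3LYP-D3(BJ)/def2-SVP in the gas phase. Enthalpy comes next, at a 19.1 kcal/mol barrier in enthalpy above the separated molecules at ωB97M-V/def2-TZVP//B3LYP-D3(BJ)/def2-SVP in the gas phase. Free energy then brings a 32.9 kcal/mol barrier in free energy (harmonic, 1 atm) above the separated molecules at ωB97M-V/def2-TZVP//B3LYP-D3(BJ)/def2-SVP in the gas phase. Going from electronic energy to free energy (harmonic, 1 atm) at B3LYP-D3(BJ)/def2-SVP in the gas phase raises the barrier, counted from the separated molecules, by 14.6 kcal/mol. The treatment of low modes after Grimme places each vibration's entropy between that of a harmonic oscillator and that of a free rotor, closer to the rotor the softer the vibration, while zero-point energy and enthalpy stay harmonic. This treatment leads to a 32.5 kcal/mol barrier in free energy (low modes after Grimme, 1 atm) above the separated molecules at ωB97M-V/def2-TZVP//B3LYP-D3(BJ)/def2-SVP in the gas phase. The standard state is the remaining choice, and it appears in a 31.0 kcal/mol barrier in free energy (harmonic, 1 M) above the separated molecules at ωB97M-V/def2-TZVP//B3LYP-D3(BJ)/def2-SVP in the gas phase and in a 30.6 kcal/mol barrier in free energy (low modes after Grimme, 1 M) above the separated molecules at ωB97M-V/def2-TZVP//B3LYP-D3(BJ)/def2-SVP in the gas phase.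

The level of theory is the next choice, and one set of structures, the saddle point and the minima on both sides as optimised at B3LYP-D3(BJ)/def2-SVP, gives a barrier in electronic energy above the separated molecules in the gas phase of 14.7 kcal/mol at B3LYP-D3(BJ)/def2-SVP, 16.7 kcal/mol at M06-2X/6-31G(d), 17.9 kcal/mol at ωB97X-D/def2-SVP and 18.3 kcal/mol at ωB97M-V/def2-TZVP. Set against B3LYP-D3(BJ)/def2-SVP, M06-2X/6-31G(d)//B3LYP-D3(BJ)/def2-SVP raises the barrier, counted from the separated molecules, by 2.0 kcal/mol; both barriers are in electronic energy in the gas phase. Set against B3LYP-D3(BJ)/def2-SVP, ωB97X-D/def2-SVP//B3LYP-D3(BJ)/def2-SVP raises the barrier, counted from the separated molecules, by 3.2 kcal/mol; both barriers are in electronic energy in the gas phase.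

Going from the gas phase to a conductor-like polarizable continuum model of acetonitrile at B3LYP-D3(BJ)/def2-SVP, in electronic energy, moves the barrier, counted from the separated molecules, by 0.0 kcal/mol: the two values count as about the same, and going from the gas phase to the SMD (solvation model based on density) continuum model of acetonitrile at B3LYP-D3(BJ)/def2-SVP, in electronic energy, moves the barrier, counted from the separated molecules, by 0.4 kcal/mol: the two values count as about the same. Going from the gas phase to a conductor-like polarizable continuum model of toluene at B3LYP-D3(BJ)/def2-SVP, in electronic energy, moves the barrier, counted from the separated molecules, by 0.1 kcal/mol: the two values count as about the same, and going from the gas phase to the SMD (solvation model based on density) continuum model of toluene at B3LYP-D3(BJ)/def2-SVP, in electronic energy, moves the barrier, counted from the separated molecules, by 0.0 kcal/mol: the two values count as about the same.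

The ring product is where the step leads. The step ends with a -52.0 kcal/mol reaction energy in electronic energy between the minima at the two ends of the path at ωB97M-V/def2-TZVP//B3LYP-D3(BJ)/def2-SVP in the gas phase. Next stands a -48.2 kcal/mol reaction energy in electronic energy between the minima at the two ends of the path at B3LYP-D3(BJ)/def2-SVP in the gas phase. Then comes a -55.4 kcal/mol reaction energy in electronic energy between the separate, relaxed molecules of the two sides at ωB97M-V/def2-TZVP//B3LYP-D3(BJ)/def2-SVP in the gas phase. The blind forecast of -52.0 kcal/mol for the reaction energy in electronic energy between the separate, relaxed molecules of the two sides at ωB97M-V/def2-TZVP//B3LYP-D3(BJ)/def2-SVP in the gas phase came out 3.4 kcal/mol too high.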